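`N#CC[N:5]=[N+:3]=[N-:8].CC/[CH:6]=[CH:7]/C=O>>CC[C@@H:6]1[N:8]=[N:3][N:5](CC#N)[C@H:7]1C=O`

`C[N:5]=[N+:3]=[N-:8].CC/[CH:6]=[CH:7]/C=O>>CC[C@@H:6]1[N:8]=[N:3][N:5](C)[C@H:7]1C=O`

Each of the two reactions drawn here, read from left to right, is a 1,3-dipolar cycloaddition of an azide to an alkene.

The alkene is the same in the cyanomethyl member and the methyl member: `CC/[CH:6]=[CH:7]/C=O`, an unsaturated aldehyde of five carbons with an ethyl group on C6, the aldehyde group on C7, and a trans double bond C7-C6. Its partner in each reaction is an organic azide, a chain of the three nitrogens N5, N3 and N8, with the formal positive charge on N3 and the formal negative charge on N8. In both reactions two bonds form, N5-C7 and N8-C6, and none breaks as drawn. C7-C6 drops to a single bond, and N5-N3 drops to a single bond. N3-N8 is drawn double on both sides. The products are neutral triazolines, five-membered rings running from C6 through N8, N3, N5 and C7 back to C6, with the ethyl group on C6 and the aldehyde group on C7. The one difference lies on N5. In the cyanomethyl member N5 bears a methylene carbon that carries the cyano group; in the methyl member N5 bears a methyl group. This group stands directly on an atom that gains a bond, and it remains on N5 in the product.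

Either member's barrier starts from the separated molecules; at 1.0 kcal/mol or less a gap counts as too close to call; the numbers compared are electronic energies at B3LYP-D3(BJ)/def2-SVP; no structure is optimised anew in the solvent model: the geometries are the gas-phase ones. In the gas phase one finds a barrier of 12.1 kcal/mol for the cyanomethyl member and of 13.2 kcal/mol for the methyl member, a gap of 1.1 kcal/mol with the cyanomethyl member as the lower. For the cyanomethyl member the barrier in a conductor-like polarizable continuum model of toluene is 13.8 kcal/mol, for the methyl member it is 14.6 kcal/mol; at 0.8 kcal/mol apart the two are too close to call. The change from the gas phase to the conductor-like model of toluene moves the cyanomethyl member's barrier by +1.7 kcal/mol and the methyl member's by +1.4 kcal/mol; with its sign, as the methyl member's barrier less the cyanomethyl member's, the gap reads +1.1 kcal/mol and then +0.8 kcal/mol: a move of 0.3 kcal/mol. Over 490 counted pairs, made of 505 reactions of this class, the same change of medium moves a barrier by 0.8 kcal/mol in the median and a pair's gap by 0.3 kcal/mol, sizes without sign; eight of ten gaps move by 0.6 kcal/mol or less; counted over the 278 pairs whose gap is called in the gas phase: the same order in the conductor-like model of toluene in 253, the other order in none, too close to call in 25; this pair is one of those counted. If a further pair of this class is in question, the gap in the gas phase stands for the gap in the conductor-like model of toluene, give or take 0.6 kcal/mol in eight cases of ten; the barriers themselves move at least twice as far: 0.8 kcal/mol in the median against 0.3 kcal/mol; the 0.6 kcal/mol comes from the spread of the gaps' moves and holds nothing of the error of the continuum model. Here the gap moves by 0.3 kcal/mol and so lies within the 0.6 kcal/mol that eight of ten keep; and the order that is called in the gas phase cannot be called in the conductor-like model of toluene.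

How often such an estimate holds was counted on some computed cases of the class; for further cases it may hold less often.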